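Student: Looking at `COC(=O)[C:3]1=[CH:5][C@@H:2]2[C@@H](C=O)[C@H](C)[C@H:1]1[O:7][C:9]2=O>>COC(=O)[C:3]1=[CH:1][C@@H](C)[C@H](C=O)[CH:2]=[CH:5]1.O=[C:9]=[O:7]`, how high is the barrier, and what does the transition state look like?

Tutor: On seeing only these structures the forecaster pictured a lactone bridge that would be expelled from a six-membered ring as carbon dioxide. As drawn, from left to right, this step is a retro-Diels-Alder loss of carbon dioxide from the bicyclic adduct of a 2-pyrone and an alkene. Now read the drawing with me. C1 carries O7 and C2 carries C9, and O7 and C9 are joined in the lactone bridge across the six-membered ring. The ester group stands on C3, and the methyl and aldehyde groups stand on the two remaining ring carbons. C2-C9 and C1-O7 break. In the ring, C5-C3 drops to a single bond, while C2-C5 and C3-C1 each rise to a double bond. O7-C9 rises to a double bond in the carbon dioxide that leaves.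

The forecaster reasoned that the lactone would have no particular weakness and that the electrons would have to reorganise in one pass, and it judged the height of the barrier from that. The forecaster reasoned that stretching C1-O7 would put negative charge on an oxygen of a carboxyl unit and that stretching C2-C9 would leave electron density on C2. It judged a length for each bond from that. The forecaster argued that both bonds would need to stretch before the new double bonds were established, and it concluded that the transition state should sit neither very early nor very late.

Now we can turn to the calculation. For the energies, unless something else is named, an energy here is an electronic energy at ωB97M-V/def2-TZVP on geometries from B3LYP-D3(BJ)/def2-SVP in the gas phase, and a barrier is counted from the reactant at its lowest located minimum. For the whole step the calculation gives a reaction energy of -2.1 kcal/mol in electronic energy between the separate, relaxed molecules of the two sides at ωB97M-V/def2-TZVP//B3LYP-D3(BJ)/def2-SVP in the gas phase. The climb itself comes out as a barrier of 38.1 kcal/mol in electronic energy above the reactant at its lowest located minimum at ωB97M-V/def2-TZVP//B3LYP-D3(BJ)/def2-SVP in the gas phase. The blind forecast of 31.0 kcal/mol for the barrier in electronic energy above the reactant at its lowest located minimum at ωB97M-V/def2-TZVP//B3LYP-D3(BJ)/def2-SVP in the gas phase lies 7.1 kcal/mol under the calculated value.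

Next comes the carbon-carbon bond that breaks: the path takes it from C2-C9 at 1.53 Å at the reactant end of the path to C2-C9 at 1.83 Å at the transition state. The forecast of 2.15 Å for C2-C9 is 0.32 Å longer than the calculated value. The carbon-oxygen bond runs from C1-O7 at 1.45 Å at the reactant end of the path to C1-O7 at 2.14 Å at the transition state. As for that length, the forecast of 2.25 Å for C1-O7 is 0.11 Å longer than the calculated value and counts as a hit.

What moves at the top of the climb? The optimised structure has a single imaginary frequency of 536i cm-1, and of the stretching of the two breaking bonds in the imaginary mode, C2-C9 makes up 69%. The path has a single stage.

The next question is how far the bonds have come. Here the bond orders are of Wiberg's kind, in the IAO basis and the charges are IAO charges, at B3LYP-D3(BJ)/def2-SVP. Inside the ring the transition state has a C2-C5 bond order of 1.31 at the transition state, a C3-C1 bond order of 1.37 and a C5-C3 bond order of 1.38. The departing unit has an O7-C9 bond order of 1.53. The two bonds that break stand at a C2-C9 bond order of 0.55 and a C1-O7 bond order of 0.28. C2-C9 has covered 41% of the way to its product bond order, and C1-O7 has covered 69% of the way to its product bond order. C1-O7 is further along than C2-C9 at the transition state. The two breaking bonds have made 55% of their change in bond order on average at the transition state. The blind forecast that the transition state would be central holds: this is a central transition state.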